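The cyclopropyl member: `C[Si](C)(C)[C@@H:7]1[C:3](=O)[CH:6]=[C:4]1C1CC1>>C[Si](C)(C)/[CH:7]=[C:4](\C1CC1)[CH:6]=[C:3]=O`

The oxazol-2-yl member: `C[Si](C)(C)[C@H:7]1[C:3](=O)[CH:6]=[C:4]1c1ncco1>>C[Si](C)(C)/[CH:7]=[C:4](\c1ncco1)[CH:6]=[C:3]=O`

The pair shown is made of two reactions of a single class: from left to right as drawn, an electrocyclic ring opening of a cyclobutenone to a vinylketene each time.

Same in both reactions: the left-hand side is a cyclobutenone, a four-membered ring of C3, C6, C4 and C7, with a trimethylsilyl group and one hydrogen on C7, the carbonyl oxygen on C3, and a double bond between C6 and C4. The right-hand side of each is an open chain, a vinylketene, with its carbons in the order C7, C4, C6, C3, the trimethylsilyl group on C7 at one end and the oxygen on C3 at the other. The ring bond C3-C7 breaks. C6-C4 drops to a single bond. C3-C6 rises to a double bond, and that makes C3 the ketene carbon, doubly bonded to C6 and to its oxygen. C4-C7 rises to a double bond. The one group that is changed sits on C4: a cyclopropyl ring in the cyclopropyl member, and in the oxazol-2-yl member an oxazole ring joined through the carbon between its nitrogen and its oxygen. On both sides of each reaction the group is bonded directly to C4, an atom whose bonds change. On the left-hand side C4 is the ring atom opposite C3, next to C7, one end of the broken bond. On the right-hand side C4 stands inside the chain, between C7 and C6.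

Only the level changes; the reaction energies stay electronic and in the gas phase; a reaction energy is, for both members, the difference between the reactant and the product, each at its lowest located minimum, left-hand side subtracted from right-hand side; reactants and products keep the structures optimised at B3LYP-D3(BJ)/def2-SVP, at whichever level their energy is computed; lower means further towards the negative; at 1.0 kcal/mol or less apart, two reaction energies are too close to call.

For the reaction energy at B3LYP-D3(BJ)/def2-SVP the calculation returns 1.8 kcal/mol for the cyclopropyl member and -1.5 kcal/mol for the oxazol-2-yl member; the difference comes to 3.3 kcal/mol, and the lower value belongs to the oxazol-2-yl member.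

At ωB97M-V/def2-TZVP, 2.9 kcal/mol is computed as the reaction energy of the cyclopropyl member, 0.4 kcal/mol as that of the oxazol-2-yl member: the oxazol-2-yl member is lower in reaction energy by 2.5 kcal/mol.

Subtracting the cyclopropyl member's reaction energy from the oxazol-2-yl member's gives the energy of a formal exchange: the oxazol-2-yl member's reaction forwards, the cyclopropyl member's backwards.

Putting ωB97M-V/def2-TZVP in place of B3LYP-D3(BJ)/def2-SVP shifts the cyclopropyl member's reaction energy by +1.1 kcal/mol and the oxazol-2-yl member's by +1.9 kcal/mol; the difference between the two changes by 0.8 kcal/mol, from -3.3 kcal/mol to -2.5 kcal/mol.

For this class the count runs over 350 pairs, which draw on 307 reactions: the median shift of a reaction energy is 2.2 kcal/mol in size, the median change of a difference 0.8 kcal/mol; eight in ten differences change by 1.4 kcal/mol or less; a lower member can be named at B3LYP-D3(BJ)/def2-SVP in 259 pairs: at ωB97M-V/def2-TZVP the same member is lower in 214, the other in none, and the call is too close in 45; this pair is part of that count.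

Given a further pair from this class, take the difference at ωB97M-V/def2-TZVP to be its value at B3LYP-D3(BJ)/def2-SVP: within 1.4 kcal/mol of that value eight times out of ten; the ranking is kept in 214 of 259 ranked pairs; one reaction energy alone shifts by 2.2 kcal/mol in the median, at least double the 0.8 kcal/mol of a difference; what is measured is the change of level, not the error of either level.

For this pair the rule is off by 0.8 kcal/mol, a miss within the 1.4 kcal/mol that covers eight pairs in ten; the ranking is the same both times: the oxazol-2-yl member lies lower at B3LYP-D3(BJ)/def2-SVP and at ωB97M-V/def2-TZVP.

How often such an estimate holds was counted on some computed cases of the class; for further cases it may hold less often.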